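Only structures lay before the forecaster: the step as drawn, `CC(C)/[CH:3]=[S+:9]/[O-:8].CS(=O)(=O)[C:2](C)=[CH2:6]>>CC(C)[C@@H:3]1[S:9][O:8][CH2:6][C@:2]1(C)S(C)(=O)=O`, the list of bonds that change, the level and the medium, while every number of the calculation stayed hidden from it. The step drawn here, read from left to right, is a 1,3-dipolar cycloaddition of a sulfine (a thiocarbonyl oxide) to an alkene. Partner A is `CC(C)/[CH:3]=[S+:9]/[O-:8]`, which bears C3, O8 and S9, and partner B is `[CH2:6]=[C:2](C)S(C)(=O)=O`, which bears C2 and C6. In partner A, C3 carries a hydrogen and the isopropyl group, and S9 is bonded to both C3 and O8, with a formal positive charge drawn on S9 and a formal negative charge on O8. In partner B, C2 carries a methyl group and the methylsulfonyl group, and its double bond runs to the bare methylene carbon C6. C3-C2 forms and O8-C6 forms. C3-S9 drops to a single bond, and C2-C6 drops to a single bond. The product is a ring of five atoms, running through C3, C2, C6, O8 and S9, and C3 and C2 are drawn in it as stereocentres.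

The forecaster thought of O8 as a negatively charged end of the dipole with no substituent in the way. It reasoned that the sulfonyl group would draw electron density from the alkene and make C6 the electrophilic site. It expected O8-C6 to be the more developed of the two new bonds at the transition state. The forecaster reasoned that C3-C2 would have to join the substituted sulfine carbon to a carbon becoming quaternary, and it expected that bond to stay long. The quaternary centre forming at C2 should add to the barrier, the forecaster argued, and a reactive dipole facing an activated alkene should reduce it. The forecaster concluded that one developed bond and one long bond would make the transition state central.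

The saddle point has a single imaginary frequency of 467i cm-1, and the path has a single stage. The calculation has C3-C2 measuring 2.39 Å at the transition state, and the forecast of 2.45 Å for C3-C2 is 0.06 Å longer than the calculated value and counts as a hit. On the oxygen side, the optimised structure shows O8-C6 measuring 1.88 Å. The forecast of 2.05 Å for O8-C6 is 0.17 Å longer than the calculated value. The finished ring has C3-C2 measuring 1.57 Å at the product end of the path and O8-C6 measuring 1.42 Å.

How far have the bonds come at the saddle point? Charges are IAO charges and bond orders are Wiberg bond orders in the IAO basis, at B3LYP-D3(BJ)/def2-SVP. The bond order of C3-C2 at the transition state, 0.33, is smaller than that of O8-C6, 0.49. The old framework shows a C3-S9 bond order of 1.37 at the transition state, a C2-C6 bond order of 1.41 and an S9-O8 bond order of 1.08. C3-C2 stands at 33% of its change in bond order, and O8-C6 stands at 48% of its change in bond order. Of the stretching of the two forming bonds in the imaginary mode, O8-C6 makes up 65%. The two forming bonds have made 41% of their change in bond order on average at the transition state. The blind forecast that the transition state would be central holds: the transition state is central.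

The charges on the two atoms of the oxygen-side contact can be followed along the path. O8 goes from a charge of -0.80 e on O8 at the reactant end of the path to a charge of -0.64 e on O8 at the transition state. C6 goes from a charge of -0.23 e on C6 at the reactant end of the path to a charge of -0.15 e on C6 at the transition state.

The frontier orbitals of the separate molecules come next. Partner A has the HOMO of partner A at -6.7 eV at B3LYP-D3(BJ)/def2-SVP and the LUMO of partner A at -1.9 eV at B3LYP-D3(BJ)/def2-SVP. Partner B has the HOMO of partner B at -7.7 eV at B3LYP-D3(BJ)/def2-SVP and the LUMO of partner B at -1.0 eV at B3LYP-D3(BJ)/def2-SVP. Across the two molecules, the gap from the HOMO of partner A to the LUMO of partner B at B3LYP-D3(BJ)/def2-SVP, 5.7 eV, and the gap from the HOMO of partner B to the LUMO of partner A at B3LYP-D3(BJ)/def2-SVP, 5.8 eV, are about the same.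

Now the energetics: the level is ωB97M-V/def2-TZVP//B3LYP-D3(BJ)/def2-SVP in the gas phase and the energies are given in free energy (harmonic, 1 atm), unless something else is named; a barrier is counted from the complex of the two partners. From one end of the path to the other, the calculation gives a reaction energy of -13.3 kcal/mol in free energy (harmonic, 1 atm) between the minima at the two ends of the path at ωB97M-V/def2-TZVP//B3LYP-D3(BJ)/def2-SVP in the gas phase. On the way to the product stands a barrier in free energy (harmonic, 1 atm) above the complex of the two partners at ωB97M-V/def2-TZVP//B3LYP-D3(BJ)/def2-SVP in the gas phase that comes to 26.9 kcal/mol. The blind forecast of 23.0 kcal/mol for the barrier in free energy (harmonic, 1 atm) above the complex of the two partners at ωB97M-V/def2-TZVP//B3LYP-D3(BJ)/def2-SVP in the gas phase lies 3.9 kcal/mol under the calculated value.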